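What can anyone know about this step before a calculation exists? The forecaster could see the drawn structures, the bonds that change, the level and the medium, and it could see no number of any kind. Partner A is `O=[C:7]=[CH:5]F`, which bears C5 and C7, and partner B is `COC([CH:2]=[O:8])OC`, which bears C2 and O8. In partner A a fluorine stands on C5, and C7 lies between C5 and a doubly bonded oxygen. In partner B, C2 and O8 make up a carbonyl group, and C2 is joined to a carbon that bears two methoxy groups. The product as drawn holds a four-membered ring. Its members are C2, C5, C7 and O8. C5-C2 forms and C7-O8 forms. C5-C7 drops to a single bond, and C2-O8 drops to a single bond.

What would a reader of these structures make of that? From the structures one would expect the aldehyde oxygen O8 to reach toward C7. The forecaster reasoned that C7 would be strongly electrophilic, with its place between a carbonyl oxygen and a fluorine-bearing carbon. The forecaster argued that the fluorine on C5 would pull electron density away and make C7 still more electrophilic. C7-O8 should therefore be partly formed at the transition state. The forecaster judged that C5-C2 would join two rather electron-poor carbons and would still be long there. The forecaster reasoned that the barrier would carry a cost in entropy from the approach of the partners and that no solvent would stabilise a polar transition state. The forecaster reasoned that closing the ring would release energy but that the new bonds would be under tension, and it concluded that the transition state would be central.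

All of that still has to be tested, one item at a time. Does anything lie between the two ends of the path? The path has a single stage. A length also needs a yardstick before it can be judged. The path ends with C5-C2 measuring 1.53 Å at the product end of the path and C7-O8 measuring 1.37 Å.

How far apart are C5 and C2 at the transition state? The optimised structure has C5-C2 measuring 2.46 Å at the transition state. The forecast of 2.35 Å for C5-C2 is 0.11 Å shorter than the calculated value and counts as a hit.

And how close has O8 come to C7 at that same point? The computed geometry has C7-O8 measuring 1.77 Å. The forecast of 1.90 Å for C7-O8 is 0.13 Å longer than the calculated value and counts as a hit.

Next comes the energy, and its terms must be fixed before any figure means anything. Barriers are counted from the separated molecules; unless something else is named they are given in enthalpy, in the gas phase, at ωB97M-V/def2-TZVP//B3LYP-D3(BJ)/def2-SVP. What does the whole step deliver? The calculation assigns it a reaction energy of -45.4 kcal/mol in enthalpy between the separate, relaxed molecules of the two sides at ωB97M-V/def2-TZVP//B3LYP-D3(BJ)/def2-SVP in the gas phase. What does the climb cost each partner, and what comes back from their contact? The 16.4 kcal/mol of electronic energy to distort partner A, the 5.3 kcal/mol of electronic energy to distort partner B and the electronic interaction energy of -14.5 kcal/mol between them add up to the barrier of 7.2 kcal/mol in electronic energy above the separated molecules at B3LYP-D3(BJ)/def2-SVP in the gas phase. Which pairing of frontier orbitals has the narrower gap? The gap from the HOMO of partner B to the LUMO of partner A at B3LYP-D3(BJ)/def2-SVP, 4.7 eV, is smaller than the gap from the HOMO of partner A to the LUMO of partner B at B3LYP-D3(BJ)/def2-SVP, 5.4 eV. And how much does the height depend on the method chosen? With the saddle point and the minima on both sides kept as optimised at B3LYP-D3(BJ)/def2-SVP, the barrier in enthalpy above the separated molecules in the gas phase comes to 8.3 kcal/mol at B3LYP-D3(BJ)/def2-SVP, 11.5 kcal/mol at B3LYP/6-31G(d), 12.0 kcal/mol at M06-2X/6-31G(d), 14.2 kcal/mol at ωB97X-D/def2-TZVP and 13.2 kcal/mol at ωB97M-V/def2-TZVP. The blind forecast of 27.0 kcal/mol for the barrier in enthalpy above the separated molecules at ωB97M-V/def2-TZVP//B3LYP-D3(BJ)/def2-SVP in the gas phase lies 13.8 kcal/mol over the calculated value.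

One question remains, and it needs a definition of its own. Charges are IAO charges and bond orders are Wiberg bond orders in the IAO basis, at B3LYP-D3(BJ)/def2-SVP. How far have the bonds come at the transition state? The two new bonds show C5-C2 with a bond order of 0.23 at the transition state and C7-O8 with a bond order of 0.44. The two remaining bonds show C5-C7 with a bond order of 1.38 and C2-O8 with a bond order of 1.51. Measured against the whole change, C5-C2 stands at 24% of its change in bond order, and C7-O8 stands at 42% of its change in bond order. On average the two forming bonds stand at 33% of their change in bond order. The pair comes with a synchronicity of 0.73 at the transition state. Has charge moved between the partners by then? Partner A has taken up 0.06 e of charge at the transition state, and partner B has given up 0.06 e of charge at the transition state. The blind forecast that the transition state would be central does not hold: the transition state is early.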